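Student: How high is the barrier of this rearrangement, and what does that number depend on?

Tutor: Start with the drawn structures. In `CCC/[CH:5]=[CH:1]/[CH2:7][O:2][C:9]#[N:6]` the alkene C1-C5 carries a propyl group on C5 and the methylene C7 on C1. C7 is bonded to O2, and O2 bears the cyano group made of C9 and N6. In the product `CCC[C@H:5]([CH:1]=[CH2:7])[N:6]=[C:9]=[O:2]` N6 sits on C5, which still bears the propyl group. The bond N6-C5 forms and O2-C7 breaks. C7-C1 and O2-C9 rise to double bonds, C1-C5 drops to a single bond and C9-N6 drops from a triple to a double bond. At the transition state the reacting atoms form a ring of six atoms.

The forecaster reasoned that the cyanate unit is a costly arrangement beside the isocyanate unit with its terminal, doubly bonded oxygen. It expected the move of the alkene to the chain end to cost something small, so the step should release energy overall. For the barrier, the forecaster argued that such six-electron shifts should be facile. It thought that bending the linear cyano group into the ring would add a small cost.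

Now a convention for the energies: unless something else is named, an energy here is an electronic energy at ωB97M-V/def2-TZVP on geometries from B3LYP-D3(BJ)/def2-SVP in the gas phase, and a barrier is counted from the reactant at its lowest located minimum. For this saddle point the calculation gives a barrier in electronic energy above the reactant at its lowest located minimum at ωB97M-V/def2-TZVP//B3LYP-D3(BJ)/def2-SVP in the gas phase that comes to 17.8 kcal/mol. On the height of the climb, the blind forecast of 22.0 kcal/mol for the barrier in electronic energy above the reactant at its lowest located minimum at ωB97M-V/def2-TZVP//B3LYP-D3(BJ)/def2-SVP in the gas phase lies 4.2 kcal/mol over the calculated value. Across the whole step the molecule shows a reaction energy of -25.7 kcal/mol in electronic energy between the separate, relaxed molecules of the two sides at ωB97M-V/def2-TZVP//B3LYP-D3(BJ)/def2-SVP in the gas phase. The blind forecast of -22.0 kcal/mol for the reaction energy in electronic energy between the separate, relaxed molecules of the two sides at ωB97M-V/def2-TZVP//B3LYP-D3(BJ)/def2-SVP in the gas phase lies 3.7 kcal/mol over the calculated value.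

The same saddle point can be quoted at other levels: with the saddle point and the minima on both sides kept as optimised at B3LYP-D3(BJ)/def2-SVP, the barrier in electronic energy above the reactant at its lowest located minimum in the gas phase comes to 13.5 kcal/mol at B3LYP-D3(BJ)/def2-SVP, 21.5 kcal/mol at M06-2X/6-31G(d), 16.8 kcal/mol at PBE0-D3(BJ)/def2-SVP, 17.1 kcal/mol at ωB97X-D/6-311+G(d,p) and 17.8 kcal/mol at ωB97M-V/def2-TZVP. Set against the level of the geometry, in electronic energy in the gas phase, the change from B3LYP-D3(BJ)/def2-SVP to PBE0-D3(BJ)/def2-SVP//B3LYP-D3(BJ)/def2-SVP raises the barrier, counted from the reactant at its lowest located minimum, by 3.3 kcal/mol. Next, in electronic energy in the gas phase, the change from B3LYP-D3(BJ)/def2-SVP to ωB97X-D/6-311+G(d,p)//B3LYP-D3(BJ)/def2-SVP raises the barrier, counted from the reactant at its lowest located minimum, by 3.6 kcal/mol. Finally, in electronic energy in the gas phase, the change from B3LYP-D3(BJ)/def2-SVP to M06-2X/6-31G(d)//B3LYP-D3(BJ)/def2-SVP raises the barrier, counted from the reactant at its lowest located minimum, by 8.0 kcal/mol.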